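Which bonds does the step `C[C:1]1=[C:9](CC#N)[CH2:6][C:4](=[O:7])[CH2:2]1>>C[C:1]([C:9](CC#N)=[CH2:6])=[CH2:2].[C-:4]#[O+:7]` break and make, and what correction does its reaction energy carry between two kinds of energy?

In the reactant `C[C:1]1=[C:9](CC#N)[CH2:6][C:4](=[O:7])[CH2:2]1`, the carbonyl carbon C4, double-bonded to O7, stands between two methylene groups, C2 and C6. C2 is attached to C1, which carries a methyl group, and C6 is attached to C9, which carries a cyanomethyl group. C1 and C9 are joined by the double bond of the ring. The ring of the reactant has five atoms, all of them carbon. The product side holds two molecules: the open-chain diene `C=C(C)C(=C)CC#N` and carbon monoxide `[C-]#[O+]`.

As drawn, from left to right, this step is a cheletropic loss of carbon monoxide from a cyclic ketone to a diene.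

Two bonds break, C6-C4 and C2-C4, and both are single bonds to the carbonyl carbon. The drawing shows no bond between atoms that stand apart in the reactant. C4 and O7 make up the separate molecule, in which C4-O7 is drawn as a triple bond, with a formal negative charge on C4 and a formal positive charge on O7. C6-C9 rises to a double bond, and C1-C2 rises to a double bond. C9-C1 drops to a single bond. The atoms C2, C1, C9 and C6 form the four-carbon chain of the diene, with C2 and C6 as its two methylene ends.

Both reaction energies are differences between the separate, relaxed molecules of the two sides, product side less reactant side; the class is one in which one molecule becomes two; geometries, harmonic frequencies and energies are all computed at B3LYP-D3(BJ)/def2-SVP in the gas phase. A correction of -3.5 kcal/mol leads from this step's reaction energy of 30.8 kcal/mol in electronic energy to 27.3 kcal/mol with zero-point energy. Every vibration keeps some energy even at absolute zero, its zero-point energy; where one molecule splits, some of its vibrations turn into translation and rotation of the two parts, which takes from the product side's zero-point energy. Over 8,144 computed steps of every class in which one molecule becomes two (up to 24 non-hydrogen atoms), -3.8 kcal/mol is the median correction, and from -5.0 kcal/mol to -2.4 kcal/mol lie four in five; where no class is known, take 3.8 kcal/mol off the electronic reaction energy and keep a margin of 1.4 kcal/mol. Set apart as this class, 454 counted steps show a median correction of -4.1 kcal/mol, with -4.3 kcal/mol to -3.8 kcal/mol for four in five; this step lies over that range. The class's rule gives a further step's reaction energy with zero-point energy as its electronic reaction energy less 4.1 kcal/mol, give or take 0.3 kcal/mol, as far as that range reaches from the median; such a margin covers the correction alone and says nothing of how accurate either reaction energy is. Here the rule by the count of molecules yields 27.0 kcal/mol and the calculation 27.3 kcal/mol: a gap of 0.3 kcal/mol, inside that rule's margin of 1.4 kcal/mol. By the class's median, 30.8 kcal/mol less 4.1 kcal/mol, the estimate for this step is 26.7 kcal/mol: a gap of 0.6 kcal/mol to the computed 27.3 kcal/mol, outside the class's margin of 0.3 kcal/mol; on this step the rule by the count of molecules is the closer of the two. On the same geometries the more reliable ωB97M-V/def2-TZVP gives this step an electronic reaction energy of +25.2 kcal/mol.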